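The forecaster thought first of the empty orbital on boron when it saw `[CH:6]#[CH:3].COCO[BH:7]OCOC>>COCO[B:7](OCOC)[CH:6]=[CH2:3]`. As drawn, from left to right, this step is a hydroboration of an alkyne by a free monomeric borane, boron and hydrogen adding to one side over four centres. Partner A is `[CH:6]#[CH:3]`, which bears C3 and C6, and partner B is `COCO[BH:7]OCOC`, which bears H7 and B7. Let us read the drawing slowly before we say anything else. Boron carries two identical oxygen substituents and one hydrogen, and the two carbons of the triple bond are equivalent as drawn. We draw C6-B7 as a new bond and C3-H7 as a new bond, B7-H7 breaks, and C6-C3 drops to a double bond.

The forecaster reasoned that boron would reach for the triple bond through that empty orbital. It reasoned that the hydrogen would migrate only then. The forecaster argued that lone pairs on the oxygens would donate into the same orbital and weaken the first contact. It concluded that this borane should be a sluggish partner. The barrier should also pay for stretching the boron-hydrogen bond before the new carbon-hydrogen bond gives anything back. The forecaster judged that the weakened acidity of boron should make the transition state central. It expected C6-B7 to stand fairly advanced at that point and C3-H7 to stay long.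

Now we turn to the calculation and start with the geometry. We put the ruler on the new contact between boron and carbon. The optimised transition state has a C6-B7 distance of 1.77 Å at the transition state. The forecast of 1.95 Å for C6-B7 is 0.18 Å longer than the calculated value. Then the ruler goes to the hydrogen on its way to carbon. In the computed structure we read a C3-H7 distance of 1.74 Å. The forecast of 1.55 Å for C3-H7 is 0.19 Å shorter than the calculated value. The bond that the hydrogen is leaving comes next, with a B7-H7 distance of 1.21 Å at the reactant end of the path and then a B7-H7 distance of 1.26 Å at the transition state.

What motion carries the system across this point? The computed mode has a single imaginary frequency of 601i cm-1, and of the stretching of the three forming and breaking bonds in the imaginary mode, C3-H7 makes up 81%.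

We change rulers now. By bond order is meant the Wiberg bond order in the IAO basis, by charge the IAO charge, at B3LYP-D3(BJ)/def2-SVP. The transition state shows C6-B7 with a bond order of 0.55 at the transition state, C3-H7 with a bond order of 0.16 and B7-H7 with a bond order of 0.70. The link between the two carbons stands as C6-C3 with a bond order of 2.31. How far has each bond come? C6-B7 has covered 54% of the way to its product bond order, and C3-H7 has covered 17% of the way to its product bond order. For the bond that breaks, B7-H7 has covered 26% of the way to its product bond order. The three forming and breaking bonds have made 32% of their change in bond order on average. The blind forecast that the transition state would be central does not hold: the transition state is early.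

Where does the charge go in this geometry? Partner A has given up 0.22 e of charge at the transition state, and partner B has taken up 0.22 e of charge at the transition state.

The energies come next. Barriers are counted from the separated molecules; unless something else is named they are given in enthalpy, in the gas phase, at ωB97M-V/def2-TZVP//B3LYP-D3(BJ)/def2-SVP. For the overall step we write down a reaction energy in enthalpy between the separate, relaxed molecules of the two sides at ωB97M-V/def2-TZVP//B3LYP-D3(BJ)/def2-SVP in the gas phase that comes to -46.2 kcal/mol. We ask what each partner pays to reach the geometry on the board. The electronic distortion energy of partner B at B3LYP-D3(BJ)/def2-SVP in the gas phase, 37.6 kcal/mol, is larger than that of partner A, 6.0 kcal/mol. The two partners then meet with an electronic interaction energy of -16.8 kcal/mol between the two distorted partners at the transition state at B3LYP-D3(BJ)/def2-SVP in the gas phase. The smaller basis gives us a first figure for the climb, a barrier of 26.9 kcal/mol in electronic energy above the separated molecules at B3LYP-D3(BJ)/def2-SVP in the gas phase. Our final energy is the one we came for, a barrier of 28.7 kcal/mol in enthalpy above the separated molecules at ωB97M-V/def2-TZVP//B3LYP-D3(BJ)/def2-SVP in the gas phase. The blind forecast of 18.0 kcal/mol for the barrier in enthalpy above the separated molecules at ωB97M-V/def2-TZVP//B3LYP-D3(BJ)/def2-SVP in the gas phase lies 10.7 kcal/mol under the calculated value.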